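`C[B:7](C)[CH2:5]/[CH:4]=[CH:1]/c1cccc([N+](=O)[O-])c1`

Two methyl groups sit on the boron atom B7, and a benzene ring with a nitro group sits on C1, in the reaction `C[B:7](C)[CH2:5]/[CH:4]=[CH:1]/c1cccc([N+](=O)[O-])c1>>C[B:7](C)[C@@H:1](c1cccc([N+](=O)[O-])c1)[CH:4]=[CH2:5]`. In the reactant, B7 is bonded to the methylene carbon C5, C5 is bonded to C4, and C4 and C1 share the carbon-carbon double bond, drawn trans, so that C5 and the ring stand on opposite sides of it. C4 and C1 each carry one hydrogen. The nitro group stands meta to the ring carbon attached to C1, with one ring carbon between them, so it is bonded to no reacting atom. Boron has three bonds on each side of the arrow: two to methyl carbons, which stay untouched, and one to the chain. In the product that third bond ends at C1, and C4 and C5 share the double bond as a terminal vinyl group, with C5 as its methylene end. C1 therefore carries four different groups, hydrogen, boron, the ring and the vinyl group, and the product is drawn as one configuration at that carbon. Both sides hold the same atoms, so the step is an isomerisation of one molecule: nothing enters and nothing leaves. Boron passes from one end of the three-carbon chain to the other, and the double bond passes the opposite way along it. The ring, attached to the double bond in the reactant, is attached to a saturated carbon in the product. How high is the barrier to this passage of boron? No structure was relaxed in a solvent: each number there rests on single points at the gas-phase geometries and is set against the gas phase; energies are electronic, at B3LYP-D3(BJ)/def2-SVP, the barrier counted from the minimum at the reactant end of the path; 0.5 kcal/mol or less counts as about the same. For the passage of B7 from C5 to C1 the calculation finds a barrier of 15.9 kcal/mol in the gas phase. With the conductor-like model, acetonitrile lowers the barrier by 0.8 kcal/mol; toluene lowers it by 0.4 kcal/mol: the second counts as about the same as in the gas phase. With SMD, acetonitrile lowers the barrier by 0.7 kcal/mol; toluene leaves it unchanged to the tenth of a kcal/mol: the second counts as about the same as in the gas phase. For each solvent the two continuum models, the conductor-like one and SMD, give barriers within 0.5 kcal/mol of each other. By charge is meant the IAO charge. The labelled atoms are the boron B7 and the three chain carbons C5, C4 and C1: B7-C1 forms, B7-C5 breaks, C5-C4 rises to a double bond, and C4-C1 drops to a single bond. Signs aside, the labelled atoms bear 0.25 e less charge at the transition state than at the reactant end of the path. In every 100 steps computed alike whose labelled atoms bear over 0.10 e less charge, signs aside, at the transition state, acetonitrile in the conductor-like model lowers the barrier in 31, raises it in 34 and leaves it about the same in 35: this step belongs to the 31 with the lower barrier; in SMD acetonitrile lowers this step's barrier.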